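In `C[C:4](C)([C:1]#[CH:3])[O:2][S@@:5](=O)c1ccc(Br)cc1>>C[C:4](C)=[C:1]=[CH:3][S:5](=O)(c1ccc(Br)cc1)=[O:2]`, the bond C3-S5 has to form and the bond C4-O2 has to break. As drawn, from left to right, this step is a [2,3] rearrangement of a propargyl sulfinate to an allenyl sulfone. The reactant is a sulfinate ester in which the oxygen O2 stands between C4 and S5. C4 carries two methyl groups and the alkyne carbon C1, and C1 is triply bonded to C3, the alkyne end, which bears one hydrogen. S5 carries O2, a second oxygen joined by a double bond, and a benzene ring with a bromine para to the sulfur; the drawing gives S5 a defined configuration. The product is an allene with a sulfone group at one end. In it, C4 keeps its two methyl groups and is doubly bonded to C1, and C1 is doubly bonded to C3. The sulfur is now attached at the opposite end of the three-carbon chain from the carbon that held O2. O2, with two single bonds in the reactant, has one double bond to S5 in the product. S5 there carries two doubly bonded oxygens, C3 and the brominated ring, and the drawing gives it no configuration. At the saddle point the reacting atoms C4, C1, C3, S5 and O2 form a ring of five atoms. Nothing was optimised in a solvent model: the gas-phase geometries are kept, and the energy in such a model is computed on them as they are; every barrier is taken from the reactant at its lowest located minimum; every barrier here is an electronic energy at B3LYP-D3(BJ)/def2-SVP. For this step the calculation gives a barrier of 30.0 kcal/mol in the gas phase and of 29.2 kcal/mol in a conductor-like polarizable continuum model of toluene: a change of -0.8 kcal/mol. In the class as counted, 85 steps, the median of the shifts is -1.0 kcal/mol, and -1.6 kcal/mol to -0.7 kcal/mol is the span of eight in ten; this step, itself counted, lies within that span. Should a further step of the class come up, take 1.0 kcal/mol off the value in the gas phase, and the result estimates that step's barrier in the conductor-like model of toluene, the margin being 0.6 kcal/mol (so far does the span reach from its median); the margin takes up the spread of the shift: how near a continuum model comes to a real solvent is another matter; more than half of the median shift is margin here (0.6 kcal/mol of 1.0 kcal/mol): the direction carries to a further step, the size much less so. This step's barrier by the rule is 30.0 kcal/mol less 1.0 kcal/mol, which is 29.0 kcal/mol; the barrier computed in the conductor-like model of toluene is 29.2 kcal/mol, and that leaves 0.2 kcal/mol, inside the margin; without the 1.0 kcal/mol of the rule the gap is 0.8 kcal/mol.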